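On seeing the open chain `N[C:2](=[C:9]=O)[N:6]=[C:1]=O` beside the ring `N[c:2]1[c:9](=O)[c:1](=O)[n:6]1`, the forecaster thought of a ring closure between two cumulated units. The ketene carbon C9 hangs on C2, the isocyanate carbon C1 hangs on N6, and C2 is joined to N6. The one new bond is C1-C9, and with it a ring of four atoms closes.

The forecaster reasoned that the amino group on C2 would push electron density toward C9. It reasoned that C1 should be electrophilic between its oxygen and its nitrogen, so that the polarity should suit the new bond. Against this the forecaster argued that both cumulated units would have to bend away from linearity. It thought that the small ring with two neighbouring carbonyl groups should be costly to build, and, mistakenly, that its cyclic conjugation would be unfavourable, though this ring, like a cyclobutenedione, is not antiaromatic. The forecaster concluded that the product should lie above the open chain. From this it inferred that the saddle point should look like the ring, with the two carbons expected to be drawn close but short of a finished bond. The forecaster judged that the cost of bending and ring building should be offset only in part by the polarity, and that the climb should be a demanding one.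

What has to be known to test this? To begin with, how close do the two carbons stand at the saddle point? The optimised structure there, in which the reacting atoms make a ring of four, has a C1-C9 distance of 2.35 Å at the transition state, and the closed ring shows a C1-C9 distance of 1.58 Å at the product end of the path. On that separation at the saddle point, the blind forecast of 2.05 Å for C1-C9 at the transition state came out 0.30 Å too short.

A distance alone does not say how much bond there is. A convention is needed for that: the charges are IAO charges and the bond orders are of Wiberg's kind, in the IAO basis, at B3LYP-D3(BJ)/def2-SVP. By this count the calculation finds a C1-C9 bond order of 0.20 at the transition state, and C1-C9 has made 21% of its change in bond order. The other ring bonds at the same point show a C2-C9 bond order of 1.13, a C2-N6 bond order of 1.20 and an N6-C1 bond order of 1.55. Does anything interrupt the closure on the way? According to the computed path, the path has a single stage. Where, then, does the saddle point lie along that path? The blind forecast that the transition state would be late does not hold: the saddle point is early.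

There remains the question of how high the climb is, and an energy needs its convention as well: unless something else is named, an energy here is an electronic energy at ωB97M-V/def2-TZVP on geometries from B3LYP-D3(BJ)/def2-SVP in the gas phase, and a barrier is counted from the minimum at the reactant end of the path. Between the open chain and the ring the calculation gives a reaction energy in electronic energy between the minima at the two ends of the path at ωB97M-V/def2-TZVP//B3LYP-D3(BJ)/def2-SVP in the gas phase that comes to -13.2 kcal/mol. At this level, the blind forecast that the product would lie above the open chain does not hold. The closure itself comes with a 22.3 kcal/mol barrier in electronic energy above the minimum at the reactant end of the path at ωB97M-V/def2-TZVP//B3LYP-D3(BJ)/def2-SVP in the gas phase. As to that height, the blind forecast of 35.0 kcal/mol for the barrier in electronic energy above the minimum at the reactant end of the path at ωB97M-V/def2-TZVP//B3LYP-D3(BJ)/def2-SVP in the gas phase came out 12.7 kcal/mol too high.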